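I start with the two molecules as drawn. They are `C/[CH:6]=[N+:5](/C)[O-:8]` and `C[C:7](C)=[CH2:3]`. In the first, C6 carries a methyl group and one hydrogen, and it is double-bonded to N5. N5 bears a methyl group and O8, and it has the formal positive charge. O8 has no substituent and carries the formal negative charge. In the second molecule, C7 bears two methyl groups. C3 is a bare methylene end, double-bonded to C7.

So I have two ends on one molecule and two ends on the other. I can pair them in two ways. One path forms C6-C3 and O8-C7. That is the substituted carbon at oxygen path, drawn as `C/[CH:6]=[N+:5](/C)[O-:8].C[C:7](C)=[CH2:3]>>C[C@@H:6]1[N:5](C)[O:8][C:7](C)(C)[CH2:3]1`. The other forms C6-C7 and O8-C3. That is the substituted carbon at carbon path, drawn as `C/[CH:6]=[N+:5](/C)[O-:8].C[C:7](C)=[CH2:3]>>C[C@@H:6]1[N:5](C)[O:8][CH2:3][C:7]1(C)C`. Two bonds form on each path. C6-N5 drops to a single bond on both, and C3-C7 drops to a single bond too. The products are `C[C@H:6]1[CH2:3][C:7](C)(C)[O:8][N:5]1C` and `C[C@@H:6]1[N:5](C)[O:8][CH2:3][C:7]1(C)C`, in that order. Each is a five-membered ring of C6, N5, O8, C3 and C7. In the second product, C7 and its two methyl groups stand right beside C6, which keeps its own methyl group. In the first product, C7 stands beside O8.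

What would one expect from these structures alone? The forecaster reasoned that joining C7 to C6 would build a bond between two branched centres. It reasoned that methyl groups on both sides would then press against the methyl group on N5. The forecaster judged that the small, bare oxygen would be a gentler partner for C7. The forecaster reasoned that the methylene C3 would also be the natural partner for C6 on orbital grounds. The forecaster expected that the substituted carbon at oxygen path would have the lower barrier. It reasoned that a gem-dimethyl group at a forming carbon-carbon bond would be a strong perturbation, and it guessed a figure for the gap.

Now the energies. Unless something else is named, an energy here is an electronic energy at ωB97M-V/def2-TZVP on geometries from B3LYP-D3(BJ)/def2-SVP in the gas phase and a barrier is counted from the separated molecules. As to the pair of barriers, the blind forecast that the substituted carbon at oxygen path would have the lower barrier holds: the barrier in electronic energy above the separated molecules at ωB97M-V/def2-TZVP//B3LYP-D3(BJ)/def2-SVP in the gas phase on the substituted carbon at carbon path, 22.3 kcal/mol, is higher than that on the substituted carbon at oxygen path, 15.9 kcal/mol. The blind forecast of 4.0 kcal/mol for the gap by which the substituted carbon at oxygen path would lie below the other, both barriers taken in electronic energy above the separated molecules at ωB97M-V/def2-TZVP//B3LYP-D3(BJ)/def2-SVP in the gas phase, came out 2.4 kcal/mol too small.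

I write down where the two paths stand. The substituted carbon at oxygen path is favoured over the substituted carbon at carbon path, of the paths computed, and the barrier in electronic energy above the separated molecules at ωB97M-V/def2-TZVP//B3LYP-D3(BJ)/def2-SVP in the gas phase of the substituted carbon at carbon path lies 6.4 kcal/mol above that of the substituted carbon at oxygen path. I take a second look at the two barriers. The barrier in electronic energy above the separated molecules at B3LYP-D3(BJ)/def2-SVP in the gas phase on the substituted carbon at carbon path, 16.2 kcal/mol, is higher than that on the substituted carbon at oxygen path, 10.0 kcal/mol. The two ring products come next. The reaction energy in electronic energy between the separate, relaxed molecules of the two sides at ωB97M-V/def2-TZVP//B3LYP-D3(BJ)/def2-SVP in the gas phase on the substituted carbon at oxygen path, -35.0 kcal/mol, is lower than that on the substituted carbon at carbon path, -26.8 kcal/mol.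

Now I go to the saddle points. On each path the reacting atoms form a ring of five atoms at the transition state. One optimised structure has 2.17 Å for C6-C3 and 2.18 Å for O8-C7 at the transition state of the substituted carbon at oxygen path. The other has 2.19 Å for C6-C7 and 2.08 Å for O8-C3 at the transition state of the substituted carbon at carbon path.

I want position and charge as well. Bond orders are Wiberg bond orders in the IAO basis and charges are IAO charges, at B3LYP-D3(BJ)/def2-SVP. How far along is each saddle point? The transition state of the substituted carbon at oxygen path is early, and the transition state of the substituted carbon at carbon path is central.

I take the charges atom by atom, setting the paths side by side. I begin with C6. The charge on C6 at the transition state of the substituted carbon at oxygen path, -0.02 e, and that at the transition state of the substituted carbon at carbon path, -0.03 e, are about the same. Then I turn to the two carbons of the old double bond. On one path I find C3 with a charge of -0.34 e at the transition state of the substituted carbon at oxygen path and C7 with a charge of 0.10 e. On the other I find C7 with a charge of -0.02 e at the transition state of the substituted carbon at carbon path and C3 with a charge of -0.22 e. That leaves O8. The charge on O8 at the transition state of the substituted carbon at oxygen path, -0.47 e, is more negative than that at the transition state of the substituted carbon at carbon path, -0.43 e. Does the charge on O8 at the transition state go along with the barrier in this pair?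

In this pair the lower barrier in electronic energy above the separated molecules at ωB97M-V/def2-TZVP//B3LYP-D3(BJ)/def2-SVP in the gas phase goes with the more negative charge on O8 at the transition state.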